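In `C/[CH:9]=[CH:3]/[CH:1]=[CH:7]/CO.N#C/[CH:8]=[CH:5]/Cl>>C[C@@H:9]1[CH:3]=[CH:1][C@H:7](CO)[C@H:8](C#N)[C@H:5]1Cl` the bonds to be made are C9-C5 and C7-C8. As drawn, from left to right, this step is a Diels-Alder reaction. The diene is a six-carbon chain alcohol: C9 carries a methyl group, C7 carries a hydroxymethyl group, and its two double bonds, C9-C3 and C1-C7, are both trans as drawn and linked by the single bond C3-C1. The dienophile is a two-carbon alkene: C8 bears the cyano group, C5 bears chlorine, and these two groups stand trans across C5-C8. The double bonds C9-C3, C1-C7 and C5-C8 each drop to a single bond, and C3-C1 rises to a double bond. The product is a cyclohexene, a new six-membered ring whose one double bond is C3-C1; C9 bears the methyl group next to C5 with its chlorine, C7 bears the hydroxymethyl group next to C8 with its cyano group, and these four ring carbons are stereocentres as drawn. At the saddle point the reacting atoms form a ring of six atoms, endo with the cyano group as the reference group. In this class two molecules meet at the saddle point; level, geometries and harmonic frequencies: B3LYP-D3(BJ)/def2-SVP; ideal gases, 298.15 K, 1 atm each; barriers count from the separated molecules. To reach a free energy of activation the electronic barrier is corrected for zero-point energy, for thermal enthalpy and, through minus the temperature times its change, for entropy. In electronic energy the barrier is 11.4 kcal/mol, in free energy 27.0 kcal/mol: this step's correction comes to +15.6 kcal/mol. Two molecules become one unit at the saddle point, so free motion turns into vibration: the entropy term alone comes to +14.6 kcal/mol. +15.0 kcal/mol is the median correction over 3,917 of the class's steps, and +14.2 kcal/mol to +15.8 kcal/mol holds four in five of them; the step told here lies inside that range. For a further step of the class: its electronic barrier plus 15.0 kcal/mol, margin 0.8 kcal/mol: enough in at least four of five counted steps. 11.4 kcal/mol plus 15.0 kcal/mol makes 26.4 kcal/mol; computed: 27.0 kcal/mol; the gap, 0.6 kcal/mol, lies inside the margin.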